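Which bonds have to be made and broken in `C[C@:8](c1cccc(C#N)c1)([CH2:9][CH:4]=[CH2:1])[CH:7]=[CH2:6]>>C/[C:8](c1cccc(C#N)c1)=[CH:7]/[CH2:6][CH2:1][CH:4]=[CH2:9]`? C1-C6 forms and C9-C8 breaks. Read along the chain in the reactant and you meet C1, C4, C9, C8, C7 and C6, with a double bond at each end. What else has to happen? C4-C9 rises to a double bond, C8-C7 rises to a double bond, C1-C4 drops to a single bond and C7-C6 drops to a single bond. C8 carries a methyl group and a benzene ring with a cyano group on it. As drawn, from left to right, this step is a Cope rearrangement.

The calculation optimised the saddle point and the minima on both sides at B3LYP-D3(BJ)/def2-SVP in gas phase. At the saddle point the reacting atoms form a ring of six atoms, in a chair. Every other level you will meet here is a single point on those structures. What is open? How high is the barrier at each level, how far does it differ from the level of the structures, and what is the reaction energy at each? You need one convention before any energy: unless something else is named, an energy here is an electronic energy at B3LYP-D3(BJ)/def2-SVP in the gas phase and a barrier is counted from the reactant at its lowest located minimum.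

Take the shifts before the barriers themselves. Change the basis set and keep everything else: from B3LYP-D3(BJ)/def2-SVP to B3LYP-D3(BJ)/6-31G(d)//B3LYP-D3(BJ)/def2-SVP the barrier, counted from the reactant at its lowest located minimum, moves by 0.8 kcal/mol: the two values count as about the same; both barriers are in electronic energy in the gas phase. Now a second functional comes in, with a new basis set as well: from B3LYP-D3(BJ)/def2-SVP to M06-2X/6-311+G(d,p)//B3LYP-D3(BJ)/def2-SVP the barrier, counted from the reactant at its lowest located minimum, rises by 5.1 kcal/mol; both barriers are in electronic energy in the gas phase. Swap that basis set for another: from B3LYP-D3(BJ)/def2-SVP to M06-2X/def2-TZVP//B3LYP-D3(BJ)/def2-SVP the barrier, counted from the reactant at its lowest located minimum, rises by 5.3 kcal/mol; both barriers are in electronic energy in the gas phase. A third functional comes next: from B3LYP-D3(BJ)/def2-SVP to ωB97X-D/6-311+G(d,p)//B3LYP-D3(BJ)/def2-SVP the barrier, counted from the reactant at its lowest located minimum, rises by 7.4 kcal/mol; both barriers are in electronic energy in the gas phase. And with its other basis set? From B3LYP-D3(BJ)/def2-SVP to ωB97X-D/def2-TZVP//B3LYP-D3(BJ)/def2-SVP the barrier, counted from the reactant at its lowest located minimum, rises by 7.4 kcal/mol; both barriers are in electronic energy in the gas phase.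

How high is the barrier at each level, then? Starting from the level of the structures and going on in that same order, keeping the structures of the saddle point and of the minima on both sides as B3LYP-D3(BJ)/def2-SVP gave them, the barrier in electronic energy above the reactant at its lowest located minimum in the gas phase is 30.6 kcal/mol at B3LYP-D3(BJ)/def2-SVP, 29.8 kcal/mol at B3LYP-D3(BJ)/6-31G(d), 35.7 kcal/mol at M06-2X/6-311+G(d,p), 35.9 kcal/mol at M06-2X/def2-TZVP, 38.0 kcal/mol at ωB97X-D/6-311+G(d,p) and 38.0 kcal/mol at ωB97X-D/def2-TZVP.

Now the reaction energies, in the same order. At the level of the structures the step has a -6.1 kcal/mol reaction energy in electronic energy between the reactant and the product, each at its lowest located minimum at B3LYP-D3(BJ)/def2-SVP in the gas phase. The first single point gives a -6.8 kcal/mol reaction energy in electronic energy between the reactant and the product, each at its lowest located minimum at B3LYP-D3(BJ)/6-31G(d)//B3LYP-D3(BJ)/def2-SVP in the gas phase. For the second you have a -3.5 kcal/mol reaction energy in electronic energy between the reactant and the product, each at its lowest located minimum at M06-2X/6-311+G(d,p)//B3LYP-D3(BJ)/def2-SVP in the gas phase. The third gives a -4.1 kcal/mol reaction energy in electronic energy between the reactant and the product, each at its lowest located minimum at M06-2X/def2-TZVP//B3LYP-D3(BJ)/def2-SVP in the gas phase. The fourth comes to a -5.0 kcal/mol reaction energy in electronic energy between the reactant and the product, each at its lowest located minimum at ωB97X-D/6-311+G(d,p)//B3LYP-D3(BJ)/def2-SVP in the gas phase. The fifth gives a -5.6 kcal/mol reaction energy in electronic energy between the reactant and the product, each at its lowest located minimum at ωB97X-D/def2-TZVP//B3LYP-D3(BJ)/def2-SVP in the gas phase.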